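The forecaster thought of the pull of a new furan ring. I take the structures as drawn and go one step at a time. The reactant is `[CH:4]1=[C:2](c2ccco2)[CH2:7]O[CH2:8]1`, and it goes to `c1coc(-c2ccoc2)c1` and `[H][H]`. As drawn, from left to right, this step is a loss of dihydrogen from a five-membered ring (a 1,4-elimination across the ring).

I read the ring atom by atom. The five-membered ring holds one oxygen and four carbons. C7 and C8 are both bonded to that oxygen. C7 is also bonded to C2, and C8 is also bonded to C4. C2 and C4 share the drawn double bond of the ring. C7 carries H7 and C8 carries H8. Each of these two carbons carries a second hydrogen, and that one stays. The furyl group on C2 stands outside the bonds that change. The bond H7-H8 forms. H7-C7 and C8-H8 break. That is one bond formed and two broken.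

Now I follow the forecast through. The forecaster reasoned that a furan ring should pull less strongly than a benzene ring. It concluded that the barrier should stand noticeably above that of the carbon ring. The forecaster argued, mistakenly, that a five-membered ring would keep the two hydrogens further apart than a six-membered ring; at rest, the smaller ring holds them closer together. From that premise it reasoned that bringing them together should cost extra energy. The forecaster judged that the remote furyl group would have little differential effect. For the saddle point, the forecaster pictured both carbon-hydrogen bonds stretched but still unbroken. It expected H7-H8 to be largely formed by then. It concluded that breaking and forming would stand in balance, a central transition state.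

That is the forecast. I turn to the geometry and begin at the reactant. The calculation has a C8-H8 distance of 1.11 Å at the reactant end of the path and an H7-C7 distance of 1.11 Å.

Next I go to the top of the path. The new bond comes first on my list. The optimised saddle point has an H7-H8 distance of 1.05 Å at the transition state. The forecast of 0.98 Å for H7-H8 was 0.07 Å too short, which counts as a hit.

Now the carbon that loses H8. The same structure carries a C8-H8 distance of 1.53 Å. The forecast of 1.48 Å for C8-H8 was 0.05 Å too short, which counts as a hit.

And the other carbon? H7-C7 at the transition state, 1.49 Å, is shorter than C8-H8, 1.53 Å.

Lengths alone stop here, so I want bond orders. By bond order is meant the Wiberg bond order in the IAO basis, by charge the IAO charge, at B3LYP-D3(BJ)/def2-SVP. I start with the hydrogens. The saddle point has an H7-H8 bond order of 0.42 at the transition state. For the two bonds that break, the bond order of H7-C7 at the transition state, 0.47, and that of C8-H8, 0.45, are about the same. Then I check the ring carbons. The computed structure has a C7-C2 bond order of 1.20 at the transition state, a C4-C8 bond order of 1.26 and a C2-C4 bond order of 1.53.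

How far has each bond come? H7-H8 has made 43% of its change in bond order. H7-C7 has made 50% of its change in bond order. C8-H8 has made 52% of its change in bond order. On average the three forming and breaking bonds stand at 48% of their change in bond order, with a synchronicity of 0.94 at the transition state. The blind forecast that the transition state would be central holds: this is a central transition state.

What of the two carbons along the way? At the transition state, C8-H8 and H7-C7 are about equally far along. Along the path C8-H8 and H7-C7 change together. The path has a single stage.

What motion carries the structure across the top? The saddle point has a single imaginary frequency of 1592i cm-1. Of the stretching of the three forming and breaking bonds in the imaginary mode, H7-H8 makes up 52%. Of the stretching of the three forming and breaking bonds in the imaginary mode, H7-C7 makes up 24%. Of the stretching of the three forming and breaking bonds in the imaginary mode, C8-H8 makes up 24%.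

I check the two hydrogens for charge. For the one on C7, I find 0.13 e on H7 at the reactant end of the path and 0.01 e on H7 at the transition state. For the one on C8, I find 0.12 e on H8 at the reactant end of the path and 0.00 e on H8 at the transition state.

Energy comes last. The level is ωB97M-V/def2-TZVP//B3LYP-D3(BJ)/def2-SVP in the gas phase and the energies are given in enthalpy, unless something else is named; a barrier is counted from the minimum at the reactant end of the path. The overall step comes with a reaction energy of 8.4 kcal/mol in enthalpy between the minima at the two ends of the path at ωB97M-V/def2-TZVP//B3LYP-D3(BJ)/def2-SVP in the gas phase.

How high is the climb? With the saddle point and the minima on both sides kept as optimised at B3LYP-D3(BJ)/def2-SVP, the barrier in enthalpy above the minimum at the reactant end of the path in the gas phase comes to 46.3 kcal/mol at B3LYP-D3(BJ)/def2-SVP, 49.7 kcal/mol at B3LYP-D3(BJ)/6-31G(d), 47.8 kcal/mol at B3LYP-D3(BJ)/def2-TZVP, 45.3 kcal/mol at PBE0-D3(BJ)/def2-SVP and 49.0 kcal/mol at ωB97M-V/def2-TZVP. The blind forecast of 58.0 kcal/mol for the barrier in enthalpy above the minimum at the reactant end of the path at ωB97M-V/def2-TZVP//B3LYP-D3(BJ)/def2-SVP in the gas phase was 9.0 kcal/mol too high.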